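Which bonds have to be made and broken in `F/[CH:2]=[CH:8]/[CH:9]=[CH2:5].CC(=O)OC[CH:3]=[O:1]>>CC(=O)OC[C@H:3]1[CH2:5][CH:9]=[CH:8][C@@H:2](F)[O:1]1`? Two bonds form, C5-C3 and C2-O1, and each of them joins the two molecules. C3-O1 drops to a single bond, as do C5-C9 and C8-C2, while C9-C8 rises to a double bond. The ring drawn in the product has six members, O1, C2, C8, C9, C5 and C3, with fluorine on C2 and the acetoxymethyl group on C3. The step drawn here, read from left to right, is a hetero-Diels-Alder reaction of a diene with a heterodienophile.

What has to be known about the structure at the top of the path? At the saddle point the reacting atoms form a ring of six atoms, in the endo shape, with acetoxymethyl as the reference group. A sceptic asks next where that structure comes from. The saddle point and the minima on both sides were optimised at B3LYP-D3(BJ)/def2-SVP in gas phase, and every other level here is a single point on those geometries.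

Three questions stay open. How high is the barrier at each level? What separates the two sides at each level? And how far does each single-point barrier lie from the barrier at the geometry's own level?

What follows is electronic energy at B3LYP-D3(BJ)/def2-SVP in the gas phase, with each barrier counted from the separated molecules, wherever nothing else is named. The reference has to be pinned down before anything else, and for this step the calculation finds a barrier of 14.0 kcal/mol at B3LYP-D3(BJ)/def2-SVP in the gas phase, in electronic energy, above the separated molecules. One single point on these structures yields a barrier of 22.1 kcal/mol at B3LYP/def2-SVP//B3LYP-D3(BJ)/def2-SVP in the gas phase, in electronic energy, above the separated molecules. The second single point returns a barrier of 15.6 kcal/mol at M06-2X/6-31G(d)//B3LYP-D3(BJ)/def2-SVP in the gas phase, in electronic energy, above the separated molecules.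

What separates the two sides of the step? The relaxed structures carry a -36.0 kcal/mol reaction energy at B3LYP-D3(BJ)/def2-SVP in the gas phase, in electronic energy, between the separate, relaxed molecules of the two sides. Single points on the same minima yield a -28.9 kcal/mol reaction energy at B3LYP/def2-SVP//B3LYP-D3(BJ)/def2-SVP in the gas phase, in electronic energy, between the separate, relaxed molecules of the two sides. For the remaining single point the step has a -43.1 kcal/mol reaction energy at M06-2X/6-31G(d)//B3LYP-D3(BJ)/def2-SVP in the gas phase, in electronic energy, between the separate, relaxed molecules of the two sides.

That leaves the distance of each single-point barrier from the reference, and a careful reader wants it stated for each level in turn. Taking the single points in the same order, with B3LYP-D3(BJ)/def2-SVP as the reference, B3LYP/def2-SVP//B3LYP-D3(BJ)/def2-SVP gives a barrier, counted from the separated molecules, that is 8.1 kcal/mol higher, in electronic energy in the gas phase. For the second single point, with B3LYP-D3(BJ)/def2-SVP as the reference, M06-2X/6-31G(d)//B3LYP-D3(BJ)/def2-SVP gives a barrier, counted from the separated molecules, that is 1.6 kcal/mol higher, in electronic energy in the gas phase.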